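The labels in `CC(=O)[N-:7]/[N+:8](C)=[N:1]/C.C[Se][CH:3]=[CH2:9]>>C[Se][C@H:3]1[N:1](C)[N:8](C)[N:7](C(C)=O)[CH2:9]1` name the bonds to be made, N1-C3 and N7-C9. As drawn, from left to right, this step is a 1,3-dipolar cycloaddition of an azimine to an alkene. Two molecules stand on the left. The azimine `C/[N:1]=[N+:8](\C)[N-:7]C(C)=O` is an open chain of three nitrogens, N1, N8 and N7, with a formal positive charge on the central N8 and a formal negative charge on the terminal N7. The terminal N1 carries a methyl group, N7 carries an acetyl group, and N8 carries a methyl group as well. The alkene `[CH2:9]=[CH:3][Se]C` is methyl vinyl selenide: C3 bears the methylseleno group and one hydrogen, and C9 is a methylene end. One molecule stands on the right, `C[Se][C@@H:3]1[CH2:9][N:7](C(C)=O)[N:8](C)[N:1]1C`, a saturated ring of five atoms made up of three nitrogens and two carbons. The new N1-C3 bond joins the methyl-bearing end of the chain to the selenium-bearing carbon, and the new N7-C9 bond joins the acetyl-bearing end to the methylene end. N1-N8 drops to a single bond, and C3-C9 drops to a single bond. The formal charges on N7 and N8 are gone on the product side. C3 is a stereocentre in the product, drawn with one defined configuration. Everything here is at B3LYP-D3(BJ)/def2-SVP in the gas phase, the geometries and harmonic frequencies too; in this class two molecules become one; both reaction energies are differences between the separate, relaxed molecules of the two sides, product side less reactant side; each species counts as an ideal gas at 1 atm, 298.15 K. This step has an electronic reaction energy of -49.2 kcal/mol; in free energy it stands at -30.6 kcal/mol: a correction of +18.6 kcal/mol. +15.0 kcal/mol is the entropy term by itself: two freely moving molecules have become one, which trades translation and rotation for vibration; the remaining +3.6 kcal/mol of the correction comes from zero-point energy and thermal enthalpy. For the 22,021 computed steps of whatever class in which two molecules become one, the largest with 28 non-hydrogen atoms, the median correction is +18.1 kcal/mol, four in five from +16.1 kcal/mol to +19.7 kcal/mol; a step of an unknown class can go by this: add 18.1 kcal/mol to its electronic reaction energy, give or take 2.0 kcal/mol. That margin comes from the classes counted, most of them cycloadditions, and does not hold for every class: many steps that join two molecules add only about 15 kcal/mol. In this one class 232 steps are counted: median correction +19.0 kcal/mol, four fifths of them between +17.4 kcal/mol and +19.8 kcal/mol; the step told here stands inside that range. For a further step of the class: add 19.0 kcal/mol to its electronic reaction energy to obtain the one in free energy; margin 1.6 kcal/mol, that range's farthest reach from its median; such a margin covers the correction alone and says nothing of how accurate either reaction energy is. This step by the coarser rule: -31.1 kcal/mol, against -30.6 kcal/mol from the calculation, a gap of 0.5 kcal/mol, inside that rule's margin of 2.0 kcal/mol. Worked with the class's median, -49.2 kcal/mol plus 19.0 kcal/mol comes to -30.2 kcal/mol, 0.4 kcal/mol from the computed -30.6 kcal/mol, inside the class's margin of 1.6 kcal/mol; the nearer estimate is the class's.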